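`C[C:4]1=[C:5](c2c(F)c(F)c(F)c(F)c2F)[CH2:9][O:3][S@:6](=O)[CH2:2]1>>C[C:4]([C:5](c1c(F)c(F)c(F)c(F)c1F)=[CH2:9])=[CH2:2].O=[S:6]=[O:3]`

`C[Si](C)(C)O[C:5]1=[C:4](C)[CH2:2][S@@:6](=O)[O:3][CH2:9]1>>C[Si](C)(C)O[C:5]([C:4](C)=[CH2:2])=[CH2:9].O=[S:6]=[O:3]`

Read from left to right, both reactions drawn here are of one class: each is a retro-hetero-Diels-Alder loss of sulfur dioxide from a sultine to a diene.

One change between the two drawings: the group on C5. In the pentafluorophenyl member, C5 carries a benzene ring through one of its carbons, and the other five ring carbons each bear a fluorine. In the trimethylsiloxy member, C5 carries an oxygen, and that oxygen is bonded to a silicon with three methyl groups. The rest of the drawing is shared, so one description covers both from here on.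

Each reactant is a six-membered ring that runs C2, C4, C5, C9, O3, S6 and back to C2. S6 is the sulfur, sitting between C2 and O3, with an oxygen outside the ring doubly bonded to it. C2 and C9 are methylene carbons. The ring double bond is C4-C5, and C4 bears a methyl group.

Two bonds break: C2-S6 and C9-O3. Nothing new forms between atoms that start apart. The remaining changes are bond orders around the ring: C2-C4 rises to a double bond, C5-C9 rises to a double bond, C4-C5 drops to a single bond, and O3-S6 rises to a double bond.

Position of the changed group: C5 is neither end of a breaking bond. It stands directly next to C9, one end of C9-O3, and its own ring bonds are C4-C5 and C5-C9.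

Products: sulfur dioxide, built from S6, O3 and the outer oxygen, and a diene with the chain C2, C4, C5, C9, keeping the methyl group on C4 and the changed group on C5.

A gap is called only where it is larger than 1.0 kcal/mol; the kind of energy and the medium stay the same throughout: electronic energy, in the gas phase; either member's barrier starts from the reactant at its lowest located minimum; both levels are asked on one set of geometries, optimised at B3LYP-D3(BJ)/def2-SVP.

At B3LYP/def2-SVP the calculation gives 22.4 kcal/mol for the pentafluorophenyl member and 20.0 kcal/mol for the trimethylsiloxy member; the gap is 2.4 kcal/mol, and the lower barrier is the trimethylsiloxy member's.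

The pentafluorophenyl member's barrier stands at 20.5 kcal/mol and the trimethylsiloxy member's at 18.0 kcal/mol at B3LYP-D3(BJ)/def2-SVP; between the two lies a gap of 2.5 kcal/mol, the trimethylsiloxy member being the lower.

The barriers move by -1.9 kcal/mol for the pentafluorophenyl member and by -2.0 kcal/mol for the trimethylsiloxy member between B3LYP/def2-SVP and B3LYP-D3(BJ)/def2-SVP; the trimethylsiloxy member's barrier less the pentafluorophenyl member's makes a gap of -2.4 kcal/mol before the change and of -2.5 kcal/mol after, a move of 0.1 kcal/mol.

For the 240 pairs counted in this class, which 221 reactions make up, 0.4 kcal/mol is the median size of a barrier's move and 0.2 kcal/mol that of a gap's; eight of ten gaps move by 0.6 kcal/mol or less; among the 113 pairs with a called gap at B3LYP/def2-SVP the order is the same at B3LYP-D3(BJ)/def2-SVP for 105, the other way round for none and too close to call for 8; this pair is one of those counted.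

For a further pair of this class, take the gap at B3LYP/def2-SVP as the estimate of the gap at B3LYP-D3(BJ)/def2-SVP, usually to within 0.6 kcal/mol; a single barrier is another matter: its median move, 0.4 kcal/mol, is at least twice the gap's, 0.2 kcal/mol; what is counted is how the change of level carries through a pair, not the error of either level.

Here the gap moves by 0.1 kcal/mol and so lies within the 0.6 kcal/mol that eight of ten keep; and the order stands: the lower barrier is the trimethylsiloxy member's at B3LYP/def2-SVP and at B3LYP-D3(BJ)/def2-SVP.

How often such an estimate holds was counted on some computed cases of the class; for further cases it may hold less often.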